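The problem: `C[CH2:5][CH2:3][C:1](C)(C)[O:6]N>>C[C:1](C)=[CH2:3].C[CH2:5][O:6]N`. How high is the barrier of this step, and is its transition state early, central or late? Energies are given in electronic energy at B3LYP-D3/TZVP in the gas phase, unless something else is named, and a barrier is counted from the reactant as the data set optimised it on its own. The energies are the RGD1 data set's own, at B3LYP-D3/TZVP; the set assigned the saddle point to this reaction with a trained classifier and reports no path followed from it at a DFT level; bond orders and charges are ours, at B3LYP-D3(BJ)/def2-SVP on the data set's geometries.

I begin by reading the reactant, `C[CH2:5][CH2:3][C:1](C)(C)[O:6]N`. C1 is a carbon with two methyl groups, the oxygen O6 and the methylene C3. O6 carries the amino group. C3 is bonded to the next methylene, C5, and C5 holds the terminal methyl group.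

Now the products. One is `[CH2:3]=[C:1](C)C`, where C1 and C3 share a double bond. The other is `C[CH2:5][O:6]N`, where C5 sits on O6. I compare the two sides and list the changes. C5-O6 forms. C3-C5 breaks. C1-O6 breaks. C1-C3 rises to a double bond. In effect the ethyl group changes its partner from carbon to oxygen, and an alkene is left.

Which atoms take part? C1, C3, C5 and O6. They close a ring of four atoms at the saddle point. No hydrogen changes its place.

What does that ring look like? The calculation gives 2.15 Å for C5-O6 and 2.39 Å for C3-C5 and 2.01 Å for C1-O6 at the transition state.

How far has each bond changed there? I need a convention for this: charges are IAO charges and bond orders are Wiberg bond orders in the IAO basis, at B3LYP-D3(BJ)/def2-SVP on the data set's geometries. For the new bond, the calculation says that C5-O6 stands at 41% of its change in bond order at the transition state. For the other two bonds, the calculation says that C3-C5 stands at 60% of its change in bond order, and C1-O6 stands at 65% of its change in bond order. Set against the new bond: at the transition state, C3-C5 is further along than C5-O6, and at the transition state, C5-O6 is less advanced than C1-O6. The alkene bond shows a bond order of 1.48 for C1-C3 at the transition state.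

Where does this place the saddle point between the two sides? The calculation finds that on average the three forming and breaking bonds stand at 55% of their change in bond order. It also finds that the saddle point is central.

How evenly do the bonds change? The calculation gives a synchronicity of 0.87 at the transition state.

Is charge separated in the ring? I look at the tertiary carbon and the oxygen. The calculation puts a charge of 0.15 e on C1 at the transition state and a charge of -0.39 e on O6.

Now the energies. How do the two sides compare? The calculation gives a 21.6 kcal/mol reaction energy in electronic energy at B3LYP-D3/TZVP in the gas phase (between the molecules of the two sides, each as the data set optimised it on its own).

How high is the climb to the four-membered ring? The calculation gives a barrier in electronic energy at B3LYP-D3/TZVP in the gas phase (above the reactant as the data set optimised it on its own) that comes to 86.5 kcal/mol.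

And the way back? For that the calculation gives a reverse barrier of 64.9 kcal/mol in electronic energy at B3LYP-D3/TZVP in the gas phase (above the separate products, each as the data set optimised it on its own).

The answer: a barrier of 86.5 kcal/mol in electronic energy at B3LYP-D3/TZVP in the gas phase (above the reactant as the data set optimised it on its own); a central transition state.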